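The forecaster reasoned from `CC(C)/[CH:4]=[N+:3](\C)[CH2-:8].C[C:7]#[C:2]Br>>CC(C)[C@@H:4]1[N:3](C)[CH2:8][C:2](Br)=[C:7]1C` that the bare methylene carbon C8 would carry a charge with nothing to spread it, which is mistaken, since resonance shares that charge between C8 and C4. The step drawn here, read from left to right, is a 1,3-dipolar cycloaddition of an azomethine ylide to an alkyne. Partner A is `[CH2-:8]/[N+:3](C)=[CH:4]/C(C)C`, which bears N3, C4 and C8, and partner B is `C[C:7]#[C:2]Br`, which bears C2 and C7. On the left, N3 bears a formal plus charge and C8 a formal minus charge, and C4 is double bonded to N3 and carries an isopropyl group. In partner B, a triple bond joins C2 and C7, with the bromine on C2 and the methyl group on C7. On the right stands a five-membered ring of N3, C4, C7, C2 and C8, with a double bond between C2 and C7. Two bonds form, C4-C7 and C8-C2, and C4-N3 drops to a single bond.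

The forecaster judged partner A a high-lying electron donor. It reasoned that such a partner would react even with an alkyne lacking any activating group. The forecaster argued that the bromine should polarize partner B and leave C2 the more electron-poor carbon. It reasoned that the open methylene end C8 would reach for C2. The other new bond would join the two substituted carbons, C4 and C7. The forecaster expected that bond to lag, so C8-C2 should be the shorter forming bond and C4-C7 the longer one. Because partner A should be strongly nucleophilic and the ring closure strongly exergonic, the forecaster expected an early transition state. The forecaster reasoned that an unactivated alkyne should be a sluggish partner. It expected the reactive ylide to make up for that, and it guessed a barrier from that balance. It also guessed a figure for each forming bond.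

Now to the calculation, which locates a saddle point with a single imaginary frequency of 184i cm-1. At the saddle point the reacting atoms form a ring of five atoms. Take the bond from the methylene end to begin with. For scale, the finished ring has C8-C2 measuring 1.51 Å at the product end of the path. The saddle point has C8-C2 measuring 2.60 Å at the transition state. The forecast of 2.25 Å for C8-C2 proved 0.35 Å too short.

The bond between the two substituted carbons comes next. In the finished ring the calculation has C4-C7 measuring 1.55 Å at the product end of the path. The optimised saddle point has C4-C7 measuring 2.87 Å at the transition state. The forecast of 2.45 Å for C4-C7 proved 0.42 Å too short. Side by side, C8-C2 at the transition state, 2.60 Å, is shorter than C4-C7, 2.87 Å.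

Lengths are one ruler, and bond orders are another. The bond orders are of Wiberg's kind, in the IAO basis, at B3LYP-D3(BJ)/def2-SVP. The two new bonds stand at a C4-C7 bond order of 0.10 at the transition state and a C8-C2 bond order of 0.14. Inside the partners, the same structure has a C4-N3 bond order of 1.35, a C8-N3 bond order of 1.37 and a C7-C2 bond order of 2.64. On average the two forming bonds stand at 12% of their change in bond order. The blind forecast that the transition state would be early holds: the transition state is early. As for the pairing of the two new bonds, at the transition state, C8-C2 and C4-C7 are about equally far along. Two shares describe the imaginary mode: C4-C7 makes up 20% of the stretching of the two forming bonds in the imaginary mode, and C8-C2 makes up 80% of the stretching of the two forming bonds in the imaginary mode.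

Now the energy side of the step. Unless the sentence names something else, read every energy as free energy (harmonic, 1 atm) at ωB97M-V/def2-TZVP on geometries from B3LYP-D3(BJ)/def2-SVP in the gas phase and every barrier as measured from the complex of the two partners. Getting the partners into shape has its price: the electronic distortion energy of partner A at B3LYP-D3(BJ)/def2-SVP in the gas phase, 2.1 kcal/mol, is smaller than that of partner B, 5.9 kcal/mol. Against that cost stands an electronic interaction energy of -10.4 kcal/mol between the two distorted partners at the transition state at B3LYP-D3(BJ)/def2-SVP in the gas phase. Across the whole step, the calculation has a -77.8 kcal/mol reaction energy in free energy (harmonic, 1 atm) between the minima at the two ends of the path at ωB97M-V/def2-TZVP//B3LYP-D3(BJ)/def2-SVP in the gas phase.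

The last question is how high the saddle point stands above the complex. With the saddle point and the minima on both sides kept as optimised at B3LYP-D3(BJ)/def2-SVP, the barrier in free energy (harmonic, 1 atm) above the complex of the two partners in the gas phase comes to 6.7 kcal/mol at B3LYP-D3(BJ)/def2-SVP, 7.3 kcal/mol at B3LYP-D3(BJ)/def2-TZVP, 8.2 kcal/mol at ωB97X-D/def2-SVP, 8.9 kcal/mol at ωB97X-D/def2-TZVP and 7.6 kcal/mol at ωB97M-V/def2-TZVP. The blind forecast of 17.0 kcal/mol for the barrier in free energy (harmonic, 1 atm) above the complex of the two partners at ωB97M-V/def2-TZVP//B3LYP-D3(BJ)/def2-SVP in the gas phase proved 9.4 kcal/mol too high.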